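The question: which bonds change in `c1c2N3[C@@H](C[C@](O3)(C)C[N:6](C)C)c3ccccc3Cc2ccc1.C[CH2:5][Br:4]>>c12[C@H]3N(O[C@@](C3)(C)C[N+:6](C)([CH2:5]C)C)c3ccccc3Cc1cccc2.[Br-:4]`, how far have they changed at the saddle point, and what does the step cost in energy?

In the substrate, N6 carries two methyl groups and a methylene group. That methylene group is attached to a ring carbon that also bears a methyl group and the ring oxygen. This carbon belongs to a five-membered ring in which a nitrogen and an oxygen are bonded to each other, and the ring system holds no bond that changes. In the bromoethane, C5 carries a methyl group, two hydrogens and Br4. One bond forms, N6-C5, and one bond breaks, C5-Br4. In the product, N6 bears four carbon groups and a formal positive charge, and Br4 stands apart as bromide.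

As drawn, the step is a displacement of halide from an alkyl halide by a tertiary amine.

What are the lengths of the two changing bonds? The bromoethane has C5-Br4 at 1.96 Å at the reactant end. The optimised saddle structure has N6-C5 measuring 2.00 Å and C5-Br4 at 2.53 Å in the transition state. The new bond in the product comes out with N6-C5 of length 1.52 Å at the product end of the path.

How far has each bond changed at the transition state? On this question, GFN2-xTB provided the Wiberg bond orders and the charges. The calculation assigns an N6-C5 bond order of 0.35 at the saddle point and a C5-Br4 bond order of 0.52.

Which partner gives electrons? The substrate has given up charge at the transition state, and the bromoethane has taken up charge at the transition state.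

How high is the climb in energy?

A neural network potential named OrbMol v2 gave the structures and energies. On energies, the measure is gas-phase electronic energy, from the partners' complex, if nothing else is said. This step carries a 27.9 kcal/mol barrier. A single starting conformer underlies the barrier. The potential was fitted to ωB97M-V in def2-TZVPD.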